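On seeing `CN=[C:4]=[N:3]C1OCCO1.C[C:2](=[O:5])[OH:6]>>C/N=[C:4](/[NH:3]C1OCCO1)[O:5][C:2](C)=[O:6]`, the forecaster thought that both new bonds should form in one event. The step drawn here, read from left to right, is an addition of a carboxylic acid to a carbodiimide over a ring of six, giving the O-acylisourea. Partner A is `CN=[C:4]=[N:3]C1OCCO1`, which bears N3 and C4, and partner B is `C[C:2](=[O:5])[OH:6]`, which bears C2, O5, O6 and H6.

Start with the drawing. In partner A, C4 sits between two nitrogens and is double-bonded to both. One of those nitrogens carries a methyl group. The other, N3, carries a ring. That ring has five members, two of them oxygen. In partner B, C2 carries a methyl group and a double bond to O5, and it is joined to O6, which holds H6. Going across the arrow, N3-H6 forms, C4-O5 forms and O6-H6 breaks. N3-C4 drops to a single bond, O5-C2 drops to a single bond and C2-O6 rises to a double bond. In the product, O5 links C4 to C2, and C2 keeps its methyl group. N3 now carries the former H6 as well as the ring, and the methyl-bearing nitrogen stays double-bonded to C4.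

The forecaster reasoned that partner B would supply both the attacking oxygen O5 and the acidic proton H6. It reasoned that partner A would supply both the electrophilic carbon C4 and the basic nitrogen N3. The forecaster pictured H6 passing from O6 to N3 in one closed ring that would also carry O5 onto C4. The forecaster argued that this closed path should be much easier than a stepwise attack. It expected a barrier low enough to be crossed readily. It also expected a real cost because C4 would have to bend and partner B would have to reorganise out of its complex. The forecaster assumed that the proton would move ahead of the heavy atoms. It expected O6-H6 to be clearly stretched at the top of the climb and C4-O5 to be still open. The forecaster judged that the overall change should be balanced between reactants and products, and it expected a central transition state.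

Now the calculation. The optimised saddle point has a single imaginary frequency of 451i cm-1. What moves in that mode? O6-H6 makes up 56% of the stretching of the three forming and breaking bonds in the imaginary mode. N3-H6 makes up 27% of the stretching of the three forming and breaking bonds in the imaginary mode, and C4-O5 makes up 17% of the stretching of the three forming and breaking bonds in the imaginary mode.

Take the bond to the proton that has to go. The path takes it from O6-H6 at 1.00 Å at the reactant end of the path to O6-H6 at 1.37 Å at the transition state. The forecast of 1.20 Å for O6-H6 came out 0.17 Å too short. Then comes the bond that has to close. The optimised structure has C4-O5 at 2.09 Å. The forecast of 1.85 Å for C4-O5 came out 0.24 Å too short. The nitrogen side of the transfer shows N3-H6 at 1.15 Å, next to N3-H6 at 1.02 Å at the product end of the path.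

The charges are IAO charges and the bond orders are of Wiberg's kind, in the IAO basis, at B3LYP-D3(BJ)/def2-SVP. With that settled, how far has each bond come? The transition state holds an N3-H6 bond order of 0.57 at the transition state, an O6-H6 bond order of 0.29 and a C4-O5 bond order of 0.23. Around them stand a C2-O6 bond order of 1.43, an N3-C4 bond order of 1.45 and an O5-C2 bond order of 1.46. For the proton's two bonds, N3-H6 has made 64% of its change in bond order, and O6-H6 has made 64% of its change in bond order. Now the bond that closes: C4-O5 has made 25% of its change in bond order. The three forming and breaking bonds have made 51% of their change in bond order on average. Beside these stands a synchronicity of 0.75 at the transition state. The blind forecast that the transition state would be central holds: this is a central transition state.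

Next, what passes between the two molecules? Partner A has given up 0.23 e of charge at the transition state, and partner B has taken up 0.23 e of charge at the transition state. Among the frontier orbitals, the gap from the HOMO of partner B to the LUMO of partner A at B3LYP-D3(BJ)/def2-SVP, 8.1 eV, is larger than the gap from the HOMO of partner A to the LUMO of partner B at B3LYP-D3(BJ)/def2-SVP, 7.0 eV.

That leaves the energies. The level is PBE0-D3(BJ)/def2-TZVP//B3LYP-D3(BJ)/def2-SVP in the gas phase and the energies are given in electronic energy, unless something else is named; a barrier is counted from the complex of the two partners. What does it take to pull the two molecules into their shapes at the top of the climb? The electronic distortion energy of partner B at B3LYP-D3(BJ)/def2-SVP in the gas phase, 44.2 kcal/mol, is larger than that of partner A, 13.5 kcal/mol. Set against that stands an electronic interaction energy of -57.6 kcal/mol between the two distorted partners at the transition state at B3LYP-D3(BJ)/def2-SVP in the gas phase. Over the whole step the calculation has a -6.1 kcal/mol reaction energy in electronic energy between the minima at the two ends of the path at PBE0-D3(BJ)/def2-TZVP//B3LYP-D3(BJ)/def2-SVP in the gas phase. How high is the climb itself? The barrier in electronic energy above the complex of the two partners in the gas phase, always with the saddle point and the minima on both sides as optimised at B3LYP-D3(BJ)/def2-SVP, comes to 16.8 kcal/mol at B3LYP-D3(BJ)/def2-SVP, 16.6 kcal/mol at B3LYP/6-31G(d), 19.9 kcal/mol at M06-2X/def2-TZVP, 19.1 kcal/mol at ωB97X-D/def2-TZVP and 16.4 kcal/mol at PBE0-D3(BJ)/def2-TZVP. The blind forecast of 15.0 kcal/mol for the barrier in electronic energy above the complex of the two partners at PBE0-D3(BJ)/def2-TZVP//B3LYP-D3(BJ)/def2-SVP in the gas phase came out 1.4 kcal/mol too low, which counts as a hit.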